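`C/[N+:3]([CH2-:4])=[CH:6]/C#N.CO[CH:7]=[CH2:2]`

Let us put the bonds on the board. C6-C2 forms and C4-C7 forms; those are the two new bonds, and nothing is drawn as broken. The reaction as we have it written is `C/[N+:3]([CH2-:4])=[CH:6]/C#N.CO[CH:7]=[CH2:2]>>CO[C@H:7]1[CH2:4][N:3](C)[C@H:6](C#N)[CH2:2]1`.

We read the partners as drawn. In `C/[N+:3]([CH2-:4])=[CH:6]/C#N` the nitrogen N3 carries a methyl group and a formal positive charge, C4 is a methylene end with a formal negative charge, and C6 bears the cyano group. In `CO[CH:7]=[CH2:2]` the methoxy group stands on C7, and C2 is the unsubstituted methylene end. The C2-C7 and N3-C6 bonds each drop to a single bond on the way to the product. In `CO[C@H:7]1[CH2:4][N:3](C)[C@H:6](C#N)[CH2:2]1` the atoms C7, C4, N3, C6 and C2 make up a five-membered ring, with the methoxy group on C7 and the cyano group on C6. The saddle point that was located has the endo shape.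

Now for what is open. How high is the climb from the two separate molecules to that saddle point? How far does that number differ when other levels are applied to the same set of optimised structures, saddle point and minima alike?

We fix our convention before any energy goes on the board: the level is B3LYP-D3(BJ)/def2-SVP in the gas phase and the energies are given in electronic energy, unless something else is named; a barrier is counted from the separated molecules. On the geometry's own level we find a barrier of 3.8 kcal/mol in electronic energy above the separated molecules at B3LYP-D3(BJ)/def2-SVP in the gas phase. The ring closure comes with a reaction energy of -52.9 kcal/mol in electronic energy between the separate, relaxed molecules of the two sides at B3LYP-D3(BJ)/def2-SVP in the gas phase.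

We go through the other levels by name, each as a single point on those structures. We begin with the two that share the first part of the name. One yields a barrier of 11.9 kcal/mol in electronic energy above the separated molecules at B3LYP/def2-SVP//B3LYP-D3(BJ)/def2-SVP in the gas phase. As for the shift, set against B3LYP-D3(BJ)/def2-SVP, B3LYP/def2-SVP//B3LYP-D3(BJ)/def2-SVP raises the barrier, counted from the separated molecules, by 8.2 kcal/mol, both in electronic energy in the gas phase. Its neighbour on the board returns a barrier of 11.0 kcal/mol in electronic energy above the separated molecules at B3LYP/6-31G(d)//B3LYP-D3(BJ)/def2-SVP in the gas phase. Here set against B3LYP-D3(BJ)/def2-SVP, B3LYP/6-31G(d)//B3LYP-D3(BJ)/def2-SVP raises the barrier, counted from the separated molecules, by 7.2 kcal/mol, both in electronic energy in the gas phase.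

Next on our list we write a barrier of 2.6 kcal/mol in electronic energy above the separated molecules at PBE0-D3(BJ)/def2-SVP//B3LYP-D3(BJ)/def2-SVP in the gas phase. For this level, set against B3LYP-D3(BJ)/def2-SVP, PBE0-D3(BJ)/def2-SVP//B3LYP-D3(BJ)/def2-SVP lowers the barrier, counted from the separated molecules, by 1.2 kcal/mol, both in electronic energy in the gas phase. Then we enter a barrier of 5.9 kcal/mol in electronic energy above the separated molecules at ωB97X-D/def2-SVP//B3LYP-D3(BJ)/def2-SVP in the gas phase. Beside it we note that set against B3LYP-D3(BJ)/def2-SVP, ωB97X-D/def2-SVP//B3LYP-D3(BJ)/def2-SVP raises the barrier, counted from the separated molecules, by 2.1 kcal/mol, both in electronic energy in the gas phase.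

What remains is the level with the triple-zeta basis set in its name. For the same step it has a barrier of 7.6 kcal/mol in electronic energy above the separated molecules at M06-2X/def2-TZVP//B3LYP-D3(BJ)/def2-SVP in the gas phase. And for its shift, set against B3LYP-D3(BJ)/def2-SVP, M06-2X/def2-TZVP//B3LYP-D3(BJ)/def2-SVP raises the barrier, counted from the separated molecules, by 3.9 kcal/mol, both in electronic energy in the gas phase.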